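In `O=[C:5]1[CH2:1][C@H:3](c2ccc(Br)cc2)[O:2]1>>O=[C:5]=[O:2].Brc1ccc([CH:3]=[CH2:1])cc1`, the bonds that have to break are C1-C5 and C3-O2, and no new bond joins two atoms that were apart. The step drawn here, read from left to right, is a loss of carbon dioxide from a beta-lactone ([2+2] cycloreversion to an alkene). The reactant has a four-membered ring made up of the carbonyl carbon C5, the methylene carbon C1, the methine carbon C3 and the ring oxygen O2. C5 bears the exocyclic carbonyl oxygen, and C3, a stereocentre as drawn, carries one hydrogen and a para-bromophenyl group. The bromine stands para to C3 on the benzene ring. Cleaving C1-C5 and C3-O2 detaches a unit of three atoms, in which C5 is bonded to O2 and to the carbonyl oxygen. In that carbon dioxide, O2-C5 rises to a double bond. On the other fragment, C1-C3 rises to a double bond, and this gives para-bromostyrene. C1 is the methylene end of its vinyl group. C3 is the vinyl carbon attached to the aryl group and bears one hydrogen, and the stereocentre of the reactant is absent from this alkene. Nothing was optimised in a solvent model: the gas-phase geometries are kept, and the energy in such a model is computed on them as they are; the barriers told here are electronic energies, all at B3LYP-D3(BJ)/def2-SVP; the zero of every barrier is the reactant at its lowest located minimum. The barrier of this step is 32.0 kcal/mol in the gas phase, 29.0 kcal/mol in a conductor-like polarizable continuum model of toluene, and the shift is -3.0 kcal/mol. Taking the 172 counted steps of the class together, the median of the shifts is -2.1 kcal/mol, and -3.5 kcal/mol to -0.3 kcal/mol is the span of eight in ten; this step belongs to those counted and lies within that span. Turning to a further step of this class, its barrier in the gas phase less 2.1 kcal/mol stands for the one in the conductor-like model of toluene, in most cases within 1.8 kcal/mol, the farthest that the span runs from its median; the margin tells how well the one medium's barrier can stand in for the other's, nothing on the continuum model's accuracy; more than half of the median shift is margin here (1.8 kcal/mol of 2.1 kcal/mol): the direction carries to a further step, the size much less so. This step's barrier by the rule is 32.0 kcal/mol less 2.1 kcal/mol, which is 29.9 kcal/mol, beside 29.0 kcal/mol computed in the conductor-like model of toluene, so that 0.9 kcal/mol lies between the two, inside the margin; the barrier in the gas phase, left as it is, lies 3.0 kcal/mol from the value computed in the conductor-like model of toluene.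

How often such an estimate holds was counted on some computed cases of the class; for further cases it may hold less often.

With the geometries unchanged, a better level, ωB97M-V/def2-TZVP, gives this step a gas-phase barrier of 39.2 kcal/mol.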